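`CC(=O)OC[C:1]1=[CH:3][C@H:5](C)[S:8](=O)(=O)[CH2:9]1>>CC(=O)OC[C:1](/[CH:3]=[CH:5]/C)=[CH2:9].O=[S:8]=O`

`C[C@H:5]1[CH:3]=[C:1](c2ccncc2)[CH2:9][S:8]1(=O)=O>>C/[CH:5]=[CH:3]/[C:1](c1ccncc1)=[CH2:9].O=[S:8]=O`

The pair shown is made of two reactions of a single class: from left to right as drawn, a cheletropic loss of sulfur dioxide from a 3-sulfolene to a diene each time.

The single change between the two structures is the group on C1: an acetoxymethyl group in the acetoxymethyl member, a 4-pyridyl group in the 4-pyridyl member. On the left-hand side of each reaction stands one molecule, a five-membered ring that holds a sulfur atom with two oxygens on it. Its ring atoms run C1, C3, C5, S8, C9 and back to C1, with a double bond between C1 and C3 and a methyl group on C5. On the right-hand side stand two molecules, an open-chain diene and sulfur dioxide. For both members the account of the bonds is one and the same. C5-S8 and C9-S8 break, and S8 keeps only its two oxygens. C5-C3 rises to a double bond, C1-C9 rises to a double bond, and C3-C1 drops to a single bond. The diene's chain thus runs from C5 through C3 and C1 to a methylene end at C9. On both sides the changed group stands directly on C1, an atom whose bonds change, between C3 and C9 and two bonds away from S8 on the left-hand side.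

What is compared throughout is the electronic reaction energy in the gas phase; for both members the reaction energy is taken between the separate, relaxed molecules of the two sides, right-hand side less left-hand side; the four numbers rest on the structures optimised at B3LYP-D3(BJ)/def2-SVP; lower means further towards the negative; at 1.0 kcal/mol or less apart, two reaction energies are too close to call.

The reaction energies at B3LYP/def2-SVP are 1.0 kcal/mol (the acetoxymethyl member) and 2.2 kcal/mol (the 4-pyridyl member); the acetoxymethyl member's reaction energy is the lower of the two, by 1.2 kcal/mol.

At B3LYP-D3(BJ)/def2-SVP, 8.8 kcal/mol is computed as the reaction energy of the acetoxymethyl member, 9.7 kcal/mol as that of the 4-pyridyl member; with a difference of 0.9 kcal/mol no lower member is named.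

On paper, the 4-pyridyl member's reaction forwards and the acetoxymethyl member's backwards add up to an exchange, whose energy is the 4-pyridyl member's reaction energy less the acetoxymethyl member's.

The step from B3LYP/def2-SVP to B3LYP-D3(BJ)/def2-SVP changes the reaction energy of the acetoxymethyl member by +7.8 kcal/mol and that of the 4-pyridyl member by +7.5 kcal/mol; with its sign, the difference is +1.2 kcal/mol before and +0.9 kcal/mol after the change, 0.3 kcal/mol apart.

The count for this class covers 397 pairs built from 293 reactions: the median sizes are 7.8 kcal/mol for the shift of a reaction energy and 0.3 kcal/mol for the change of a difference; in eight pairs out of ten the change stays at 0.9 kcal/mol or less; for the 300 pairs that can be ranked at B3LYP/def2-SVP, the ranking at B3LYP-D3(BJ)/def2-SVP is the same in 284, reversed in none and too close to call in 16; this pair is part of that count.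

If the pair is a new one of this class, estimate the difference at B3LYP-D3(BJ)/def2-SVP by the one at B3LYP/def2-SVP; eight times out of ten the two lie within 0.9 kcal/mol; of the 300 ranked pairs the ranking survives in 284; one reaction energy alone shifts by 7.8 kcal/mol in the median, at least double the 0.3 kcal/mol of a difference; whether either level is right in itself, these counts do not say.

For this pair the rule is off by 0.3 kcal/mol, a miss within the 0.9 kcal/mol that covers eight pairs in ten; at B3LYP/def2-SVP the lower reaction energy belongs to the acetoxymethyl member; at B3LYP-D3(BJ)/def2-SVP the call is too close.

How often such an estimate holds was counted on some computed cases of the class; for further cases it may hold less often.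

On the same geometries the more reliable ωB97M-V/def2-TZVP gives reaction energies of +17.7 kcal/mol for the acetoxymethyl member and +17.7 kcal/mol for the 4-pyridyl member.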